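`Fc1cc(F)cc([C:4](=[O:7])[SiH3:9])c1`

Si9-O7 has to form and Si9-C4 has to break in `Fc1cc(F)cc([C:4](=[O:7])[SiH3:9])c1>>Fc1cc(F)cc([C:4][O:7][SiH3:9])c1`. As drawn, from left to right, this step is a 1,2-shift of silicon from carbon to oxygen in an acylsilane.

The reactant is a neutral molecule in which C4 is a carbonyl carbon with three neighbours: O7 through a double bond, Si9 through a single bond, and a benzene ring through a single bond. Si9 carries three hydrogens, and its fourth bond runs to C4. The ring bears two fluorine atoms, each meta to the ring carbon attached to C4 and meta to the other fluorine; its other three positions carry hydrogen. Silicon passes from C4 to O7. C4-O7 drops to a single bond, and O7 now stands between C4 and Si9. In the product, C4 is a carbene carbon with two neighbours, O7 and the ring, and it carries no hydrogen. Neither structure shows a formal charge.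

The level is B3LYP-D3(BJ)/def2-SVP throughout, and the kind of energy is electronic; the geometries are those optimised in the gas phase, and a solvent model enters by single-point energies on them; barriers are heights above the reactant at its lowest located minimum. In the gas phase this step's barrier is 35.8 kcal/mol; in a conductor-like polarizable continuum model of toluene it is 36.3 kcal/mol; the shift with the change of medium is +0.5 kcal/mol. Across the 105 steps counted in this class, this change of medium moves the barrier by +0.5 kcal/mol in the median; +0.1 kcal/mol to +0.9 kcal/mol covers eight of ten steps; this step belongs to those counted and lies within that span. When a further step of the class is taken up, the barrier in the conductor-like model of toluene is estimated as the one in the gas phase plus 0.5 kcal/mol; that estimate has a margin of 0.4 kcal/mol, the farthest that the span runs from its median; the margin takes up the spread of the shift: how near a continuum model comes to a real solvent is another matter; with 0.4 kcal/mol of margin on 0.5 kcal/mol, eight cases of ten share the sign of the shift, while its size runs from +0.1 kcal/mol to +0.9 kcal/mol. For the step at hand, 35.8 kcal/mol plus 0.5 kcal/mol gives 36.3 kcal/mol, the very value computed in the conductor-like model of toluene, to the tenth; without the 0.5 kcal/mol of the rule the gap is 0.5 kcal/mol.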